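`C[Si](C)(C)O[C:6]1=[CH:1][CH:5]=[CH:2][CH2:8][S:4](=O)(=O)[CH2:9]1`

As drawn, the sulfur S4 carries two oxygen atoms and has a methylene group on either side, C8 and C9: `C[Si](C)(C)O[C:6]1=[CH:1][CH:5]=[CH:2][CH2:8][S:4](=O)(=O)[CH2:9]1>>C[Si](C)(C)O[C:6](/[CH:1]=[CH:5]\[CH:2]=[CH2:8])=[CH2:9].O=[S:4]=O`. The step drawn here, read from left to right, is a cheletropic loss of sulfur dioxide from a 2,7-dihydrothiepine 1,1-dioxide to a hexa-1,3,5-triene whose middle double bond is cis along the chain.

The reactant `C[Si](C)(C)O[C:6]1=[CH:1][CH:5]=[CH:2][CH2:8][S:4](=O)(=O)[CH2:9]1` is a seven-membered ring of six carbons and one sulfur. C9 stands between S4 and C6, and C8 stands between S4 and C2. C6 bears the trimethylsilyloxy group, attached through its oxygen, and is the one ring carbon with no hydrogen; C1, C5 and C2 each carry one hydrogen. The product side holds two separate molecules: the open-chain triene `[CH2:8]=[CH:2]/[CH:5]=[CH:1]\[C:6](=[CH2:9])O[Si](C)(C)C` and sulfur dioxide, `O=[S:4]=O`. Two bonds break, C8-S4 and C9-S4, and with them the ring opens. S4 is then bonded to its two oxygen atoms alone, in the small molecule. The six carbons form one chain in the order C9, C6, C1, C5, C2, C8, with C8 and C9 as its two methylene ends. Along that chain, C8-C2 rises to a double bond, C5-C1 rises to a double bond, and C6-C9 rises to a double bond. C2-C5 drops to a single bond, and C1-C6 drops to a single bond.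

Both levels are run on one set of geometries, from B3LYP-D3(BJ)/def2-SVP; electronic energies in the gas phase are used throughout; each reaction energy is taken between the separate, relaxed molecules of the two sides. For this step the calculation gives a reaction energy of 7.1 kcal/mol at B3LYP/def2-SVP and of 16.7 kcal/mol at B3LYP-D3(BJ)/def2-SVP; the shift is +9.6 kcal/mol. Within the class, over 137 counted steps, the shift has its median at +8.9 kcal/mol; +8.4 kcal/mol to +9.9 kcal/mol holds eight of ten; this step is among those counted and lies inside that span. For a further step in this class, add 8.9 kcal/mol to its reaction energy at B3LYP/def2-SVP to estimate the one at B3LYP-D3(BJ)/def2-SVP, allowing 1.0 kcal/mol (how far the span above reaches from its median); it is the shift's spread that the margin measures: how near either level comes to the true value is another matter. Worked on this step, 7.1 kcal/mol plus 8.9 kcal/mol makes 16.0 kcal/mol; the calculation at B3LYP-D3(BJ)/def2-SVP has 16.7 kcal/mol; 0.7 kcal/mol apart, inside the margin.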